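`FC(F)(F)[C:5]#[N+:8][O-:7].CC[C:1](C(=O)OC)=[CH2:6]`

Five atoms make up the ring in which the bonds change: C5, N8 and O7 of one molecule, C1 and C6 of the other. The reaction as drawn is `FC(F)(F)[C:5]#[N+:8][O-:7].CC[C:1](C(=O)OC)=[CH2:6]>>CC[C@:1]1(C(=O)OC)[C:5](C(F)(F)F)=[N:8][O:7][CH2:6]1`. As drawn, from left to right, this step is a 1,3-dipolar cycloaddition of a nitrile oxide to an alkene.

Take the two molecules in turn. In `FC(F)(F)[C:5]#[N+:8][O-:7]` the chain C5, N8, O7 has a triple bond between C5 and N8, a formal positive charge on N8 and a formal negative charge on O7. C5 also carries the trifluoromethyl group. In `CC[C:1](C(=O)OC)=[CH2:6]` C1 and C6 share the double bond. C6 is a methylene end with two hydrogens, and C1 carries an ethyl group and the ester group.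

What must change can be read from `CC[C@:1]1(C(=O)OC)[C:5](C(F)(F)F)=[N:8][O:7][CH2:6]1`. There C5 is bonded to C1 and O7 is bonded to C6, so two bonds form, C5-C1 and O7-C6. Going round the drawn ring one meets C1, C5, N8, O7, C6 and then C1 again. C1-C6 drops to a single bond, and C5-N8 drops to a double bond. O7 stays bonded to N8 in the drawing, and both formal charges are gone. C1 now has four different neighbours: the ring atoms C5 and C6, the ethyl group and the ester group.

The path needs two conventions. Unless something else is named, an energy here is an electronic energy at B3LYP-D3(BJ)/def2-SVP in the gas phase, and a barrier is counted from the complex of the two partners. Bond orders are Wiberg bond orders in the IAO basis.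

Where does the transition state lie? The transition state comes at 35% of the stretch of the path in which the bonds change. The bonds to look at there are C5-C1 and O7-C6: at 35% of the stretch of the path in which the bonds change the electronic energy at B3LYP-D3(BJ)/def2-SVP in the gas phase is 13.2 kcal/mol above the complex of the two partners, with C5-C1 at 2.27 Å (bond order 0.27), O7-C6 at 2.26 Å (0.25). The shape there is s-cis: the non-reacting carbonyl group on C1 has its oxygen on the same side of its bond to C1 as the double bond C1-C6.

How far have the two forming bonds come at this point? The two forming bonds have made 27% of their change in bond order at the transition state, on average: by that measure (under 40% early, over 60% late) it is early; where it lies on the way, in per cent of the stretch, is another measure.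

How high is the barrier? The calculation gives a barrier in electronic energy above the complex of the two partners at B3LYP-D3(BJ)/def2-SVP in the gas phase that comes to 13.2 kcal/mol. Beside it stands a barrier in electronic energy above the complex of the two partners at ωB97M-V/def2-TZVP//B3LYP-D3(BJ)/def2-SVP in the gas phase that comes to 16.0 kcal/mol.

The path runs in one stage. Next, C5-C1 and O7-C6 are again the bonds to look at: at 73% of the stretch of the path in which the bonds change the electronic energy at B3LYP-D3(BJ)/def2-SVP in the gas phase is 4.7 kcal/mol below the complex of the two partners, with C5-C1 at 1.86 Å (bond order 0.74), O7-C6 at 1.87 Å (0.68).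

At 73% of that stretch the path is not yet at its end: the energy there lies 34.4 kcal/mol above the minimum at the product end of the path. Over the whole path the calculation finds a reaction energy of -39.1 kcal/mol in electronic energy between the minima at the two ends of the path at B3LYP-D3(BJ)/def2-SVP in the gas phase. This step's reaction energy is better taken from ωB97M-V/def2-TZVP, which on the same geometries gives -47.9 kcal/mol.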